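In `[CH2:4]=[N+:3]=[N-:2]` a methylene carbon, C4, and a terminal nitrogen, N2, flank the central nitrogen N3. In `COC[CH:8]=[CH2:6]` the alkene carbon C6 is an unsubstituted methylene end, and C8 carries the methoxymethyl group, whose oxygen is separated from the double bond by one saturated carbon. In the product `COC[C@H:8]1[N:2]=[N:3][CH2:4][CH2:6]1` C4-C6 forms and N2-C8 forms. The reacting atoms make up a ring of five atoms at the transition state.

The forecaster reasoned that the methoxymethyl group, attached through a saturated carbon, would neither conjugate with the alkene nor do much to it. It reasoned that the alkene should behave as an ordinary monosubstituted olefin, and that the small effects of the substituent should roughly cancel. The barrier was therefore expected to lie close to that of the same dipole adding to a simple terminal alkene. For the reaction energy the forecaster argued that two new sigma bonds should more than repay the pi bonding given up. The forecaster thought that the ether group would leave this value almost untouched.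

Before any energy is quoted its convention is needed: the level is ωB97M-V/def2-TZVP//B3LYP-D3(BJ)/def2-SVP in the gas phase and the energies are given in electronic energy, unless something else is named; a barrier is counted from the separated molecules. For this addition the calculation gives a 15.7 kcal/mol barrier in electronic energy above the separated molecules at ωB97M-V/def2-TZVP//B3LYP-D3(BJ)/def2-SVP in the gas phase. Against that value, the blind forecast of 14.0 kcal/mol for the barrier in electronic energy above the separated molecules at ωB97M-V/def2-TZVP//B3LYP-D3(BJ)/def2-SVP in the gas phase was 1.7 kcal/mol too low, which counts as a hit. The cycloadduct is reached with a reaction energy of -40.9 kcal/mol in electronic energy between the separate, relaxed molecules of the two sides at ωB97M-V/def2-TZVP//B3LYP-D3(BJ)/def2-SVP in the gas phase. The blind forecast of -35.0 kcal/mol for the reaction energy in electronic energy between the separate, relaxed molecules of the two sides at ωB97M-V/def2-TZVP//B3LYP-D3(BJ)/def2-SVP in the gas phase was 5.9 kcal/mol too high.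

From where else can the count begin? The two molecules meet before they react, and this second starting point yields a 17.9 kcal/mol barrier in electronic energy above the complex of the two partners at ωB97M-V/def2-TZVP//B3LYP-D3(BJ)/def2-SVP in the gas phase. At the level of the geometry itself, counted from the complex of the two partners the barrier in electronic energy at B3LYP-D3(BJ)/def2-SVP in the gas phase is 3.1 kcal/mol higher than counted from the separated molecules. One caution: in a basis of this size each partner borrows the other's basis functions once the two are close, which lowers the complex and the transition state by a few kcal/mol against the separated molecules (basis-set superposition).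

The remaining variable is the level applied to the fixed geometries. Side by side, the barrier in electronic energy above the separated molecules in the gas phase, always with the saddle point and the minima on both sides as optimised at B3LYP-D3(BJ)/def2-SVP, comes to 12.0 kcal/mol at B3LYP-D3(BJ)/def2-SVP, 14.9 kcal/mol at ωB97X-D/def2-SVP, 17.0 kcal/mol at ωB97X-D/def2-TZVP and 15.7 kcal/mol at ωB97M-V/def2-TZVP. Taken against the geometry's own level, going from B3LYP-D3(BJ)/def2-SVP to ωB97X-D/def2-SVP//B3LYP-D3(BJ)/def2-SVP, in electronic energy in the gas phase, raises the barrier, counted from the separated molecules, by 2.9 kcal/mol. With the triple-zeta basis, going from B3LYP-D3(BJ)/def2-SVP to ωB97X-D/def2-TZVP//B3LYP-D3(BJ)/def2-SVP, in electronic energy in the gas phase, raises the barrier, counted from the separated molecules, by 5.0 kcal/mol.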